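`[Pd+:3](<-[OH:4][B-:1](O)(O)[c:2]1cccs1)([c:5]1ccc(NC(=O)c2cccc(C(F)(F)F)c2)nc1C)<-[P:6](C1CCCCC1)(C1CCCCC1)C1CCCCC1`

Start with the two aryl groups. The thienyl ring sits on boron, attached through C2 to B1, and the methyl-bearing pyridyl ring sits on palladium, attached through C5 to Pd3. The pyridyl ring also carries an amide arm that ends in a phenyl ring with a trifluoromethyl group. Here is the step: `[Pd+:3](<-[OH:4][B-:1](O)(O)[c:2]1cccs1)([c:5]1ccc(NC(=O)c2cccc(C(F)(F)F)c2)nc1C)<-[P:6](C1CCCCC1)(C1CCCCC1)C1CCCCC1>>[Pd:3]([c:5]1c(C)nc(NC(=O)c2cccc(c2)C(F)(F)F)cc1)(<-[P:6](C1CCCCC1)(C1CCCCC1)C1CCCCC1)(<-[OH:4][B:1](O)O)[c:2]1cccs1`

The step is a transmetalation from boron to palladium. What else sits on palladium? The phosphine is tricyclohexylphosphine, bound through P6. The hydroxyl oxygen O4 joins Pd3 to B1, and B1 carries two further hydroxyl groups, with a positive charge on Pd3 and a negative charge on B1 at the start. Only this step of the coupling was computed, starting from the bound boronate. And C2, where does it sit? The drawing leaves it out, but C2 bridges B1 and Pd3 from the start. Both energies and geometries are those of OrbMol v2, which is a neural network potential.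

A forecaster looked at the drawing alone. The forecaster reasoned that the cationic palladium and the borate, already linked through O4 with C2 leaning on Pd3 opposite the phosphine, needed only a short four-membered shift through Pd3, O4, B1 and C2, with no ligand leaving. The forecaster judged the electron-rich thienyl ipso carbon nucleophilic and its bond to boron easy to break, while the charge made palladium electrophilic, tempered a little by the donating phosphine and pyridyl ring. A tilt of the ring, the forecaster thought, would let its pi face keep helping at the transition state and hold the barrier modest. The forecaster then reasoned that the gas phase would strongly reward the collapse of the internal charge separation, as boron passed from tetrahedral borate to neutral trigonal boric acid, still weakly held through O4 opposite C5, and palladium gained a full carbon sigma bond. The forecaster judged the step clearly downhill, partly offset by weaker oxygen donation. From such an exothermic step the forecaster concluded that the saddle point would come early to middling, with Pd3-C2 well along from a long contact and C2-B1 only partly stretched.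

Which bonds do you watch in the calculation? The bond Pd3-C2 is completed, and C2-B1 is lost. Pd3-C2 moves from 2.38 Å in the starting form to 2.14 Å at the top of the barrier and to 2.04 Å in the final form. C2-B1 passes from 1.65 Å in the starting form to 2.02 Å at the top of the barrier. In the starting form B1-O4 is 1.54 Å, at the top of the barrier 1.47 Å, in the final form 1.40 Å. In the starting form Pd3-O4 is 2.15 Å, at the top of the barrier 2.17 Å. Pd3-C5 stays at 1.98 Å throughout. The angle Pd3-C2-B1 goes from 87° in the starting form to 78° at the top of the barrier. How are the groups arranged around the metal? Around Pd3, C2 faces P6 and O4 faces C5 at the top of the barrier. At the top of the barrier the angle P6-Pd3-C2 is 172°, in the final form 175°. The potential was built to copy ωB97M-V in def2-TZVPD.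

Now hold the forecast against these geometries. The guess of 2.17 Å for the forming bond at the saddle point turned out 0.03 Å too long. On the breaking bond at the transition state the forecaster gave 1.88 Å, which is 0.14 Å too short.

Values are gas-phase electronic energy, counted from the first minimum, unless said otherwise. The step has to cross a barrier of 10.6 kcal/mol in electronic energy. The path was traced from a single initial conformer. Add the thermal terms and you reach a barrier of 9.4 kcal/mol in free energy at 298 K, low modes treated after Grimme. The forecast of 9.0 kcal/mol for the barrier in electronic energy was 1.6 kcal/mol too low. Where does the step end? The end lies 4.9 kcal/mol below the start in electronic energy. The final form then faces a barrier of 15.5 kcal/mol in electronic energy for the way back. The free energy of the step at 298 K comes to -5.1 kcal/mol. On the end minus the start in electronic energy the forecaster offered -18.0 kcal/mol, which is 13.1 kcal/mol too low.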